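In `CN1C[C@H]1CO`, labelled `OC[C@H]1[N:8]([CH3:4])[CH2:5]1`, the nitrogen N8 belongs to a three-membered ring and carries the methyl carbon C4. Its two ring neighbours are the methylene carbon C5 and the stereocentre, which bears the hydroxymethyl group. The two hydrogens that matter here, H4 on C4 and H5 on C5, therefore sit on carbons joined through N8 alone. The hydroxymethyl group is attached to the ring carbon that takes no part in the change.

The step written as `OC[C@H]1[N:8]([CH3:4])[CH2:5]1>>OC[C@H]1[N+:8]([CH2-:4])=[CH:5]1.[H][H]` removes both hydrogens as `[H][H]`. C4-H4 breaks, C5-H5 breaks, and H4-H5 forms. What remains is `[CH2-:4][N+:8]1=[CH:5][C@H]1CO`, drawn with a positive formal charge on N8 and a negative one on C4, while N8-C5 rises to a double bond inside the small ring. At the saddle point the reacting atoms form a ring of five atoms: C4, H4, H5, C5 and N8.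

Two bonds to hydrogen are given up and a charge-separated product is drawn. How high is the barrier for such a step, and how does the number depend on the level at which the energy is evaluated on the optimised structures? A convention is needed before any value is quoted: energies are given in electronic energy at B3LYP-D3(BJ)/def2-SVP in the gas phase, unless something else is named, and a barrier is counted from the minimum at the reactant end of the path.

For the saddle point of this elimination, the barrier in electronic energy above the minimum at the reactant end of the path in the gas phase, always with the saddle point and the minima on both sides as optimised at B3LYP-D3(BJ)/def2-SVP, comes to 85.8 kcal/mol at B3LYP-D3(BJ)/def2-SVP, 87.1 kcal/mol at B3LYP/def2-SVP, 92.9 kcal/mol at M06-2X/def2-TZVP and 93.3 kcal/mol at ωB97M-V/def2-TZVP.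

The energy of the product pair relative to the aziridine is a separate question. At the level of the geometry the calculation gives a reaction energy in electronic energy between the minima at the two ends of the path at B3LYP-D3(BJ)/def2-SVP in the gas phase that comes to 74.8 kcal/mol. The single points on the same minima yield a reaction energy in electronic energy between the minima at the two ends of the path at B3LYP/def2-SVP//B3LYP-D3(BJ)/def2-SVP in the gas phase that comes to 74.8 kcal/mol. Next comes a reaction energy in electronic energy between the minima at the two ends of the path at M06-2X/def2-TZVP//B3LYP-D3(BJ)/def2-SVP in the gas phase that comes to 78.2 kcal/mol. The remaining value is a reaction energy in electronic energy between the minima at the two ends of the path at ωB97M-V/def2-TZVP//B3LYP-D3(BJ)/def2-SVP in the gas phase that comes to 80.9 kcal/mol.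

The differences in the barrier can then be stated against the level of the geometry, in the same order. Going from B3LYP-D3(BJ)/def2-SVP to B3LYP/def2-SVP//B3LYP-D3(BJ)/def2-SVP, in electronic energy in the gas phase, raises the barrier, counted from the minimum at the reactant end of the path, by 1.3 kcal/mol. Going from B3LYP-D3(BJ)/def2-SVP to M06-2X/def2-TZVP//B3LYP-D3(BJ)/def2-SVP, in electronic energy in the gas phase, raises the barrier, counted from the minimum at the reactant end of the path, by 7.1 kcal/mol. Going from B3LYP-D3(BJ)/def2-SVP to ωB97M-V/def2-TZVP//B3LYP-D3(BJ)/def2-SVP, in electronic energy in the gas phase, raises the barrier, counted from the minimum at the reactant end of the path, by 7.5 kcal/mol.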